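Take the bonds that have to be made and broken, and read them off the step as drawn: `CC[n:5]1[n:9][c:2](C(C)(C)C)[o:7][c:3]1=O>>CC[N-:5][N+:9]#[C:2]C(C)(C)C.O=[C:3]=[O:7]`. The step drawn here, read from left to right, is a loss of carbon dioxide from a 1,3,4-oxadiazol-2(3H)-one to a nitrile imine.

What is the molecule on the left? It is a five-membered ring of N5, N9, C2, O7 and C3, and it is the only reactant. Which bonds are gone on the product side? There are two: C2-O7 and N5-C3. Which new bonds join atoms that were unconnected in the ring? None is drawn. What do the two breaks cut loose? C3 leaves with O7 and with the carbonyl oxygen it already carries. These three atoms make up the carbon dioxide on the right, in which C3-O7 rises to a double bond. The other product is an open chain of C2, N9 and N5. C2-N9, drawn double in the ring, is drawn triple in this chain. N9 bears a formal positive charge and N5 a formal negative one. What sits at the ends of that chain? C2 carries a tert-butyl group, and N5 carries an ethyl group.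

A reaction energy is the difference between the separate, relaxed molecules of the two sides; the geometries come from B3LYP-D3(BJ)/def2-SVP and stay the same at both levels; the energies are electronic, in the gas phase. The reaction energy of this step is 46.6 kcal/mol at B3LYP/def2-SVP, 50.8 kcal/mol at B3LYP-D3(BJ)/def2-SVP; the shift is +4.2 kcal/mol. For this class (111 counted steps), the median shift is +4.6 kcal/mol, with eight of ten between +3.9 kcal/mol and +5.1 kcal/mol; among those counted, this step lies inside that span. For a further step in this class, its reaction energy at B3LYP/def2-SVP plus 4.6 kcal/mol stands for the one at B3LYP-D3(BJ)/def2-SVP, give or take 0.7 kcal/mol (how far that span reaches from its median); what the margin covers is the shift's spread among the counted steps, not the error of either level. Worked on this step, 46.6 kcal/mol plus 4.6 kcal/mol makes 51.2 kcal/mol; the value computed at B3LYP-D3(BJ)/def2-SVP is 50.8 kcal/mol; the difference, 0.4 kcal/mol, is inside the margin.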